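In the reaction `CO[C@@H]1[C@@H]([N+](=O)[O-])[C@:5]2(C)[N:2]=[N:4][C@H:3]1[N:7]=[N:6]2>>CO[C@@H]1[C@@H]([N+](=O)[O-])[C:5](C)=[N:2][N:4]=[CH:3]1.[N:7]#[N:6]`, a methyl group sits on C5 and a hydrogen on C3, the carbon next to C5 bears a nitro group, and the carbon next to C3 bears a methoxy group.

The step drawn here, read from left to right, is a retro-Diels-Alder loss of dinitrogen from the bridged adduct of an azine and an alkene or allene.

The reactant `CO[C@H]1[C@H:3]2[N:4]=[N:2][C@:5](C)([N:6]=[N:7]2)[C@@H]1[N+](=O)[O-]` is a bicycle with C5 and C3 as its bridgeheads. Three bridges span these two atoms: N2 and N4, joined by a double bond, with N2 on C5 and N4 on C3; N6 and N7, joined by a double bond, with N6 on C5 and N7 on C3; and the two substituted carbons. Any two of the three bridges close a six-membered ring.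

The right-hand side holds two molecules. One is dinitrogen, `[N:7]#[N:6]`, made up of N6 and N7. The other is `CO[C@H]1C=NN=C(C)[C@@H]1[N+](=O)[O-]`. Its ring is six-membered, with four carbons and two neighbouring nitrogens.

Two bonds break, C5-N6 and N7-C3, and no bond forms between atoms that were apart in the reactant. N6-N7 rises to a triple bond. C5-N2 rises to a double bond, C3-N4 rises to a double bond, and N4-N2 drops to a single bond. The stereocentres at C5 and C3 of the reactant are gone in the ring product, where each of these atoms carries a double bond to nitrogen.

Throughout this class one molecule becomes two; both reaction energies are differences between the separate, relaxed molecules of the two sides, product side less reactant side; geometries, harmonic frequencies and energies are all computed at B3LYP-D3(BJ)/def2-SVP in the gas phase.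

In electronic energy the reaction energy is -34.0 kcal/mol, with zero-point energy -37.9 kcal/mol: this step's correction comes to -3.9 kcal/mol.

The correction is a change in zero-point energy, the energy that every vibration keeps even at absolute zero: one molecule ends as two, so some vibrations have turned into free motion, and the product side holds less zero-point energy.

Whatever the class, over 8,144 computed steps in which one molecule becomes two, the largest with 24 non-hydrogen atoms, around a median of -3.8 kcal/mol, four in five of the corrections lie from -5.0 kcal/mol to -2.4 kcal/mol; a step of an unknown class can go by this: take 3.8 kcal/mol off its electronic reaction energy, give or take 1.4 kcal/mol.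

In this class by itself 538 steps are counted: a median correction of -4.1 kcal/mol, with four in five from -4.4 kcal/mol to -3.8 kcal/mol; this step lies inside that range.

The finer rule puts the reaction energy with zero-point energy of a further step of the class at its electronic reaction energy less 4.1 kcal/mol, margin 0.3 kcal/mol, as far as that range reaches from the median; the two margins come from how far the corrections scatter; the error of the level itself is in neither.

The coarser rule, worked on this step, gives -37.8 kcal/mol where the calculation has -37.9 kcal/mol: 0.1 kcal/mol apart, inside the coarser rule's margin of 1.4 kcal/mol.

The class's rule on this step: -34.0 kcal/mol less 4.1 kcal/mol gives -38.1 kcal/mol, 0.2 kcal/mol from the computed -37.9 kcal/mol, inside the class's margin of 0.3 kcal/mol; the nearer estimate is the coarser one.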